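What barrier does this cycloaddition step have at each of two levels of calculation, and where does it stand among the steps of its class? In `C/[N+:5]([CH2-:6])=[CH:4]/[C:1](C)=[O:7].CCO[C:3]#[CH:10]>>CCO[C:3]1=[CH:10][CH2:6][N:5](C)[C@@H:4]1[C:1](C)=[O:7]`, one reactant carries an acetyl group on C4 and a methyl group on N5, and the other carries an ethoxy group on C3. The step drawn here, read from left to right, is a 1,3-dipolar cycloaddition of an azomethine ylide to an alkyne. In the ylide, C4 bears one hydrogen and is joined by a double bond to N5, which has the formal positive charge. C6 is a methylene end with the formal negative charge. The acetyl group on C4 has its carbonyl carbon C1 bonded to O7. In the alkyne, C3 and C10 are joined by a triple bond, and C10 bears one hydrogen. Two bonds form: C4-C3 and C6-C10. The new bonds close a five-membered ring of N5, C4, C3, C10 and C6, in which C3-C10 is a double bond, C4-N5 is a single bond and both formal charges are gone. C4 is now a stereocentre bearing hydrogen and the acetyl group. Barriers from the separated molecules, in electronic energy, in the gas phase, on geometries optimised at B3LYP-D3(BJ)/def2-SVP. The barrier of this step: 5.9 kcal/mol at M06-2X/def2-TZVP; 5.0 kcal/mol at ωB97M-V/def2-TZVP; the move, -0.9 kcal/mol. The median move among 209 steps of its class computed alike is -0.7 kcal/mol; the middle eight tenths reach from -1.1 kcal/mol to -0.4 kcal/mol: this step lies inside that span. Take what M06-2X/def2-TZVP gives for the barrier of a next step computed alike, add the class's median, and the result estimates the ωB97M-V/def2-TZVP barrier within an allowance of 0.4 kcal/mol: it held in eight of ten or more of these steps. This step's own barriers, 5.9 kcal/mol at M06-2X/def2-TZVP and 5.0 kcal/mol at ωB97M-V/def2-TZVP, differ by 0.9 kcal/mol; the sum with the median, 5.2 kcal/mol, is 0.2 kcal/mol off, within the allowance. This step is one of the 209 steps counted.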